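I have one reaction in front of me: `[H]/N=[C:5](\[CH:6]=O)[CH2:1][C:3](=O)CC>>N=[C:5]=[CH2:1].CC[C:3](=O)[CH:6]=O`. The forecaster thought of a fragmentation in one motion. It reasoned that the formyl group would walk from C5 to C3 while C1-C3 would be severed. It pictured four carbons engaged in a single cyclic array. The forecaster judged that array geometrically tight and electronically unfavorable for a closed-shell path, and it expected a costly climb. The imine nitrogen should push density toward C5 as C6 departs. The ketone oxygen should accept density as C6 arrives. The forecaster expected only some help from these two groups. The forecaster reasoned that a strong carbon-carbon single bond must go and a cumulated double bond must be built, so it judged the step clearly endothermic. It concluded that a tight cyclic transition state on an endothermic step should be late. It expected C5-C6 to be substantially broken there and C3-C6 to be well developed. It expected the breaking C5-C6 distance to end slightly beyond the forming C3-C6 distance. It guessed a figure for the barrier and a figure for each of those two distances.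

Now I fix the atoms as drawn. C5 carries the nitrogen, C6 and C1. C6 is the aldehyde carbon. C1 links C5 to the ketone carbon C3, and C3 also carries the ethyl group. So C5-C6 and C1-C3 must break, C3-C6 must form, and C1-C5 rises to a double bond.

I take the geometry now, one bond at a time. The new bond is my starting point. In the calculation it ends at a C3-C6 distance of 1.53 Å at the product end of the path, and the saddle point has a C3-C6 distance of 1.74 Å at the transition state. The forecast of 1.95 Å for C3-C6 was 0.21 Å too long.

Next bond: C5-C6, which breaks. The departing formyl carbon goes from a C5-C6 distance of 1.52 Å at the reactant end of the path to a C5-C6 distance of 2.28 Å at the transition state. The forecast of 2.10 Å for C5-C6 was 0.18 Å too short.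

That leaves the chain bond, C1-C3, which also breaks. The computed structures take it from a C1-C3 distance of 1.54 Å at the reactant end of the path to a C1-C3 distance of 1.64 Å at the transition state.

I commit to this geometry and ask what moves through it. The saddle point has a single imaginary frequency of 721i cm-1. I look at the three bonds in that one mode. C3-C6 makes up 46% of the stretching of the three forming and breaking bonds in the imaginary mode. C5-C6 makes up 35% of the stretching of the three forming and breaking bonds in the imaginary mode. C1-C3 makes up 18% of the stretching of the three forming and breaking bonds in the imaginary mode.

Now the height of this saddle. Energies are given in electronic energy at M06-2X/def2-TZVP//B3LYP-D3(BJ)/def2-SVP in the gas phase, unless something else is named, and a barrier is counted from the minimum at the reactant end of the path. The climb comes out as an 80.6 kcal/mol barrier in electronic energy above the minimum at the reactant end of the path at B3LYP-D3(BJ)/def2-SVP in the gas phase. A second figure is an 83.9 kcal/mol barrier in electronic energy above the minimum at the reactant end of the path at ωB97M-V/def2-TZVP//B3LYP-D3(BJ)/def2-SVP in the gas phase. The figure I carry on with is an 82.6 kcal/mol barrier in electronic energy above the minimum at the reactant end of the path at M06-2X/def2-TZVP//B3LYP-D3(BJ)/def2-SVP in the gas phase. The blind forecast of 53.0 kcal/mol for the barrier in electronic energy above the minimum at the reactant end of the path at M06-2X/def2-TZVP//B3LYP-D3(BJ)/def2-SVP in the gas phase was 29.6 kcal/mol too low.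

One question remains: how far has each bond come at the saddle point? Charges are IAO charges and bond orders are Wiberg bond orders in the IAO basis, at B3LYP-D3(BJ)/def2-SVP. The saddle point has a C3-C6 bond order of 0.65 at the transition state, a C5-C6 bond order of 0.16 and a C1-C3 bond order of 0.77. I turn those into progress. C3-C6 has made 69% of its change in bond order. C5-C6 has made 84% of its change in bond order. C1-C3 has made 18% of its change in bond order. I put the three on one scale. On average the three forming and breaking bonds stand at 57% of their change in bond order. The blind forecast that the transition state would be late does not hold: the transition state is central.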